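`O=C(NC[CH3:9])[CH:4]=[C:7]=O`

How far does the barrier of this ring closure move between two kinds of calculation on the same geometries, and what do I allow for on a next step of its kind?

The bonds to make are C4-H9 and C9-C7, and the bond to break is C9-H9, in this reaction: `O=C(NC[CH3:9])[CH:4]=[C:7]=O>>O=C1NC[CH2:9][C:7](=O)[CH2:4]1`. The class of this step gathers steps that start from one molecule, drawn from a public data set and recomputed alike, in each of which, as here, a carbon-carbon bond forms, a carbon-hydrogen bond forms, a carbon-hydrogen bond breaks and a carbon-carbon double bond becomes a single bond. The sorting looks at the changing bonds and at which of them share an atom, at nothing beyond in the molecule; the members hold up to 9 non-hydrogen atoms.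

The reactant is a ketene joined through C4 to an amide carbonyl carbon. The amide nitrogen bears one hydrogen and an ethyl group, and C9 is the terminal methyl carbon of that ethyl group, with H9 as one of its three hydrogens. C4 carries one hydrogen of its own. C7 is the central ketene carbon: it has a double bond to C4, a double bond to its oxygen, and no hydrogen. At the saddle point the reacting atoms C4, C7, C9 and H9 form a ring of four atoms. C4-C7 drops to a single bond. The product has a new six-membered ring made of C4, C7, C9, one further methylene carbon, the nitrogen and the amide carbonyl carbon. In it C7 is a ketone carbon, C4 is a methylene carbon bearing the former H9, and C9 is a methylene carbon.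

Both barriers are electronic energies in the gas phase, counted from the minimum at the reactant end of the path, on geometries from B3LYP-D3(BJ)/def2-SVP. The barrier of this step: 66.4 kcal/mol at B3LYP/def2-SVP; 65.5 kcal/mol at B3LYP-D3(BJ)/def2-SVP; the move, -0.9 kcal/mol. The class's own record, 53 steps computed alike: a median move of +0.1 kcal/mol, eight of ten from -0.6 kcal/mol to +0.7 kcal/mol: this step lies under the lower end of that span. The class's median move is small, +0.1 kcal/mol, so it is the allowance that counts; for a next step of this class computed alike, add the class's median to its barrier at B3LYP/def2-SVP and allow 0.7 kcal/mol either way for the barrier at B3LYP-D3(BJ)/def2-SVP: it held in eight of ten or more of these steps. Two distances for this step: 0.9 kcal/mol between its barriers at B3LYP/def2-SVP and at B3LYP-D3(BJ)/def2-SVP as they stand, 1.0 kcal/mol once the median is added (66.5 kcal/mol): the latter is outside the allowance; for this one step adding the median widens the miss. This step is itself among the 53 steps counted.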